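`CS(=O)(=O)[C:1]([CH:5]=[CH2:9])=[CH2:6].O=C/[CH:4]=[CH:3]/Cl`

What does the one group on C1 of the diene do to the barrier of this ring closure? I start with the structures. The methylsulfonyl member uses the diene `C=CC(=C)S(C)(=O)=O`, and the methyl member uses the diene `C=CC(=C)C`. Both meet the same partner, `O=C/C=C/Cl`. The two reactions differ in that one group and in nothing else. I write out the methylsulfonyl reaction with its labels: `CS(=O)(=O)[C:1]([CH:5]=[CH2:9])=[CH2:6].O=C/[CH:4]=[CH:3]/Cl>>CS(=O)(=O)[C:1]1=[CH:5][CH2:9][C@H:4](C=O)[C@@H:3](Cl)[CH2:6]1`.

Now I read off the bonds. C9-C4 forms and C6-C3 forms, so a six-membered ring closes. C5-C1 rises to a double bond. C1-C6, C9-C5 and C4-C3 each drop to a single bond.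

Where does the varied group sit relative to all this? It sits on C1. C1 forms no new bond of its own, but it does change its bonds to C5 and C6. C6, its direct neighbour, gains a new bond. C9, the other end of the diene, lies two bonds away from C1 and gains the other new bond. That settles the position. Now I need the open questions answered, one at a time.

Does the change touch the barrier, and in which direction? Energies are given in electronic energy at ωB97M-V/def2-TZVP//B3LYP-D3(BJ)/def2-SVP in the gas phase, unless something else is named, and a barrier is counted from the separated molecules. In the calculation, going from the methyl member to the methylsulfonyl member lowers the barrier in electronic energy above the separated molecules at ωB97M-V/def2-TZVP//B3LYP-D3(BJ)/def2-SVP in the gas phase by 1.7 kcal/mol, from 17.1 kcal/mol to 15.4 kcal/mol.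

Now I look at each transition state. The methylsulfonyl one is endo, with the aldehyde carbonyl s-cis to the C4-C3 double bond and the reacting atoms in a ring of six atoms. The methyl one is endo, with the aldehyde carbonyl s-cis to the C4-C3 double bond and the reacting atoms in a ring of six atoms. The bond orders are of Wiberg's kind, in the IAO basis, at B3LYP-D3(BJ)/def2-SVP.

I take C6-C3 now, the new bond beside the group, and then C9-C4, at the other end of the diene. How far has each come, member against member? The two members are about the same in the mean share of their change in bond order that the two forming bonds have made, the share of its change in bond order that C9-C4 has made and the share of its change in bond order that C6-C3 has made, all at the transition state. Within each member, which of the two new bonds has come further? C6-C3 is further along than C9-C4 at the transition state of the methylsulfonyl member, and at the transition state of the methyl member, C6-C3 is further along than C9-C4.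

How evenly do the two new bonds change? The synchronicity at the transition state of the methylsulfonyl member, 0.74, is larger than that at the transition state of the methyl member, 0.63. Where on the path does the saddle point stand? In the calculation, the transition state is early in both members.

Where does the step end? Once the ring has closed, the reaction energy in electronic energy between the separate, relaxed molecules of the two sides at ωB97M-V/def2-TZVP//B3LYP-D3(BJ)/def2-SVP in the gas phase for the methylsulfonyl member, -50.8 kcal/mol, is lower than that for the methyl member, -48.1 kcal/mol.

Back to where I began, the barrier in electronic energy above the separated molecules at B3LYP-D3(BJ)/def2-SVP in the gas phase for the methylsulfonyl member, 7.8 kcal/mol, is lower than that for the methyl member, 9.6 kcal/mol.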